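`C[N:9]=[N+:6]=[N-:7].C[C:8](C)=[CH2:5]>>C[N:9]1[N:6]=[N:7][CH2:5][C:8]1(C)C`

`C=C[N:9]=[N+:6]=[N-:7].C[C:8](C)=[CH2:5]>>C=C[N:9]1[N:6]=[N:7][CH2:5][C:8]1(C)C`

Read from left to right, both reactions drawn here are of one class: each is a 1,3-dipolar cycloaddition of an azide to an alkene.

In both the methyl member and the vinyl member the alkene partner is one and the same molecule: C8 carries two methyl groups and is double-bonded to C5, a methylene end. Each azide is a chain of three nitrogens, N9, N6 and N7, with its substituent on N9 and the formal positive charge on N6. Two bonds form in both reactions, N9-C8 and N7-C5, and no bond breaks as drawn. C8-C5 drops to a single bond, and N9-N6 drops to a single bond. The one group changed is the substituent on N9: a methyl group in the methyl member, a vinyl group in the vinyl member. It sits directly on N9, an atom that gains a bond. Each product is a five-membered ring of N9, N6, N7, C5 and C8, with a double bond between N6 and N7 and the substituent still on N9.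

For either member a barrier is the height above the separated molecules; one set of geometries, from B3LYP-D3(BJ)/def2-SVP, serves both levels; electronic energy and the gas phase apply to every barrier here; no lower barrier is named where the two lie within 1.0 kcal/mol.

At B3LYP/def2-SVP one finds a barrier of 21.6 kcal/mol for the methyl member and of 20.5 kcal/mol for the vinyl member; the vinyl member's is the lower by 1.1 kcal/mol.

At B3LYP-D3(BJ)/def2-SVP the barrier is 14.8 kcal/mol for the methyl member and 13.8 kcal/mol for the vinyl member; the gap, 1.0 kcal/mol, is too close to call.

Going from B3LYP/def2-SVP to B3LYP-D3(BJ)/def2-SVP, the barrier of the methyl member moves by -6.8 kcal/mol, that of the vinyl member by -6.7 kcal/mol; the vinyl member's barrier less the methyl member's makes a gap of -1.1 kcal/mol before the change and of -1.0 kcal/mol after, a move of 0.1 kcal/mol.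

For the 648 pairs counted in this class, which 640 reactions make up, by size, the median move is 7.5 kcal/mol for a barrier and 0.6 kcal/mol for a gap, and eight gaps of ten move by 1.2 kcal/mol or less; of the 355 pairs whose gap is called at B3LYP/def2-SVP, the order at B3LYP-D3(BJ)/def2-SVP is the same in 294, the reverse in 1 and too close to call in 60; the count takes in this pair too.

For a further pair of this class, the gap at B3LYP/def2-SVP stands for the gap at B3LYP-D3(BJ)/def2-SVP, give or take 1.2 kcal/mol in eight cases of ten; the barriers themselves move at least twice as far: 7.5 kcal/mol in the median against 0.6 kcal/mol; these numbers leave aside how near either level comes to the truth.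

This pair's gap moves by 0.1 kcal/mol, within the allowance of 1.2 kcal/mol; the vinyl member has the lower barrier at B3LYP/def2-SVP; at B3LYP-D3(BJ)/def2-SVP the two are too close to call.

How often such an estimate holds was counted on some computed cases of the class; for further cases it may hold less often.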